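A: Start with the groups in `CO[C:6](=[CH2:1])[CH-:4][N+:3]#[C:5]c1ccco1>>CO[C:6]1=[CH:4][N:3]=[C:5](c2ccco2)[CH2:1]1`. C5 carries a furan ring, C1 is a bare methylene end, and C6, its neighbour, carries a methoxy group.

B: And C4 and N3?

A: C4 bears one hydrogen and the formal negative charge. N3, triple-bonded to C5, bears the formal positive charge. The product is a five-membered ring with one nitrogen in it.

B: Which bonds change as drawn?

A: C5-C1 forms. C4-C6 rises to a double bond, N3-C5 drops from a triple to a double bond, and C6-C1 drops to a single bond.

A: The step drawn here, read from left to right, is a 1,5-electrocyclisation of a C-vinyl nitrile ylide.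

B: Where was the geometry found?

A: The saddle point and the minima on both sides were optimised at B3LYP-D3(BJ)/def2-SVP; every other level here is a single point on those geometries. Unless something else is named, barriers are counted from the reactant at its lowest located minimum and given in electronic energy, in the gas phase, at B3LYP-D3(BJ)/def2-SVP.

B: How high is the barrier at that level, what is the reaction energy, and how far do the numbers differ at the other levels?

A: The calculation finds a barrier of 13.1 kcal/mol above the reactant at its lowest located minimum, in electronic energy at B3LYP-D3(BJ)/def2-SVP in the gas phase. For the step as a whole it has a reaction energy that comes to -40.6 kcal/mol between the reactant and the product, each at its lowest located minimum, in electronic energy at B3LYP-D3(BJ)/def2-SVP in the gas phase.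

B: Now B3LYP/def2-SVP.

A: That single point gives a barrier of 14.8 kcal/mol above the reactant at its lowest located minimum, in electronic energy at B3LYP/def2-SVP//B3LYP-D3(BJ)/def2-SVP in the gas phase. Beside it stands a reaction energy that comes to -39.2 kcal/mol between the reactant and the product, each at its lowest located minimum, in electronic energy at B3LYP/def2-SVP//B3LYP-D3(BJ)/def2-SVP in the gas phase. From B3LYP-D3(BJ)/def2-SVP to B3LYP/def2-SVP//B3LYP-D3(BJ)/def2-SVP the barrier, counted from the reactant at its lowest located minimum, rises by 1.7 kcal/mol; both barriers are in electronic energy in the gas phase.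

B: Then a change of basis set, B3LYP-D3(BJ)/6-31G(d).

A: Here we have a barrier of 11.2 kcal/mol above the reactant at its lowest located minimum, in electronic energy at B3LYP-D3(BJ)/6-31G(d)//B3LYP-D3(BJ)/def2-SVP in the gas phase. With it comes a reaction energy that comes to -42.8 kcal/mol between the reactant and the product, each at its lowest located minimum, in electronic energy at B3LYP-D3(BJ)/6-31G(d)//B3LYP-D3(BJ)/def2-SVP in the gas phase. From B3LYP-D3(BJ)/def2-SVP to B3LYP-D3(BJ)/6-31G(d)//B3LYP-D3(BJ)/def2-SVP the barrier, counted from the reactant at its lowest located minimum, falls by 1.9 kcal/mol; both barriers are in electronic energy in the gas phase.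

B: And B3LYP-D3(BJ)/def2-TZVP?

A: This single point yields a barrier of 12.4 kcal/mol above the reactant at its lowest located minimum, in electronic energy at B3LYP-D3(BJ)/def2-TZVP//B3LYP-D3(BJ)/def2-SVP in the gas phase. Next to that stands a reaction energy that comes to -38.8 kcal/mol between the reactant and the product, each at its lowest located minimum, in electronic energy at B3LYP-D3(BJ)/def2-TZVP//B3LYP-D3(BJ)/def2-SVP in the gas phase. From B3LYP-D3(BJ)/def2-SVP to B3LYP-D3(BJ)/def2-TZVP//B3LYP-D3(BJ)/def2-SVP the barrier, counted from the reactant at its lowest located minimum, moves by 0.7 kcal/mol: the two values count as about the same; both barriers are in electronic energy in the gas phase.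

B: Two levels remain. What does M06-2X/def2-TZVP give?

A: It has a barrier of 14.0 kcal/mol above the reactant at its lowest located minimum, in electronic energy at M06-2X/def2-TZVP//B3LYP-D3(BJ)/def2-SVP in the gas phase. Alongside comes a reaction energy that comes to -44.7 kcal/mol between the reactant and the product, each at its lowest located minimum, in electronic energy at M06-2X/def2-TZVP//B3LYP-D3(BJ)/def2-SVP in the gas phase. From B3LYP-D3(BJ)/def2-SVP to M06-2X/def2-TZVP//B3LYP-D3(BJ)/def2-SVP the barrier, counted from the reactant at its lowest located minimum, moves by 0.9 kcal/mol: the two values count as about the same; both barriers are in electronic energy in the gas phase.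

B: And PBE0-D3(BJ)/def2-TZVP?

A: There the calculation has a barrier of 11.4 kcal/mol above the reactant at its lowest located minimum, in electronic energy at PBE0-D3(BJ)/def2-TZVP//B3LYP-D3(BJ)/def2-SVP in the gas phase. The step itself carries a reaction energy that comes to -45.8 kcal/mol between the reactant and the product, each at its lowest located minimum, in electronic energy at PBE0-D3(BJ)/def2-TZVP//B3LYP-D3(BJ)/def2-SVP in the gas phase. From B3LYP-D3(BJ)/def2-SVP to PBE0-D3(BJ)/def2-TZVP//B3LYP-D3(BJ)/def2-SVP the barrier, counted from the reactant at its lowest located minimum, falls by 1.7 kcal/mol; both barriers are in electronic energy in the gas phase.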